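I read the drawing: `CCC[S@:3]([CH2:5][C:1](C)=[CH2:6])=[N:4]C(C)=O>>CCC[S:3][N:4](C(C)=O)[CH2:6][C:1](C)=[CH2:5]`. S3 carries a propyl chain, a double bond to N4 and the methylene carbon C5. N4 carries an acetyl group. C5 is bonded to C1, and C1 bears a methyl group and a double bond to the methylene carbon C6. On the right of the arrow, S3 keeps its propyl chain and holds a single bond to N4. N4 keeps the acetyl group and now holds C6. I commit to the bookkeeping. C6-N4 forms. C5-S3 breaks. C1-C5 rises to a double bond. C6-C1 drops to a single bond.

As drawn, from left to right, this step is a [2,3] rearrangement of an allyl sulfilimine to an N-allyl sulfenamide.

Now I set down what a forecaster expected from these structures alone. The forecaster reasoned that no intermediate would be needed and that the path would run in one continuous stage. The forecaster argued that the step would be clearly exothermic. It concluded that the transition state should lie early. The forecaster pictured the C5-S3 bond as long and weak and expected it to loosen ahead of C6-N4 formation. The forecaster reasoned that the acetyl group would blunt the nucleophilicity of N4 and would raise the barrier.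

I fix my terms now. The setting, unless another is named: electronic energy, B3LYP-D3(BJ)/def2-SVP, the gas phase, with a barrier measured from the minimum at the reactant end of the path. By bond order is meant the Wiberg bond order in the IAO basis, by charge the IAO charge.

Next I watch N4 and C6, then S3 and C5. At 25% of the stretch of the path in which the bonds change, the electronic energy at B3LYP-D3(BJ)/def2-SVP in the gas phase is 8.3 kcal/mol above the minimum at the reactant end of the path, with C6-N4 at 2.67 Å (bond order 0.07), C5-S3 at 2.14 Å (0.65).

How many stages does the path pass through? The blind forecast that the path would run in one stage holds: the path runs in one stage.

Where does the transition state lie? The transition state is reached at 55% of the stretch of the path in which the bonds change.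

How far have the two bonds come there? The blind forecast that the transition state would be early does not hold: early or late is judged here by the bond orders: on average the two forming and breaking bonds have come 45% of their way at the transition state (early under 40%, late over 60%), which makes it central; the place on the way, in per cent of the stretch, is a second measure.

Do C5-S3 and C6-N4 change together or one after the other? The blind forecast that C5-S3 would change before C6-N4 along the path holds: along the path C6-N4 lags behind C5-S3. I want the two marks on the stretch. C5-S3 reaches half of its change at 45% of the stretch of the path in which the bonds change. C6-N4 reaches half of its change at 70% of that stretch.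

How high is the top? The climb comes out as a 24.6 kcal/mol barrier in electronic energy above the minimum at the reactant end of the path at ωB97M-V/def2-TZVP//B3LYP-D3(BJ)/def2-SVP in the gas phase. I set beside it a 12.9 kcal/mol barrier in electronic energy above the minimum at the reactant end of the path at B3LYP-D3(BJ)/def2-SVP in the gas phase. The blind forecast of 20.0 kcal/mol for the barrier in electronic energy above the minimum at the reactant end of the path at B3LYP-D3(BJ)/def2-SVP in the gas phase turned out 7.1 kcal/mol too high.

Now N4 and C6 once more, with S3 and C5. At 99% of the stretch of the path in which the bonds change, the electronic energy at B3LYP-D3(BJ)/def2-SVP in the gas phase is 5.8 kcal/mol below the minimum at the reactant end of the path, with C6-N4 at 1.53 Å (bond order 0.91), C5-S3 at 2.86 Å (0.04). The path goes on beyond the point at 99% of that stretch: the energy there is still 19.7 kcal/mol above the minimum at the product end of the path. The calculation gives a reaction energy of -25.5 kcal/mol in electronic energy between the minima at the two ends of the path at B3LYP-D3(BJ)/def2-SVP in the gas phase. Oxidised sulfur needs a larger basis than def2-SVP. This step's reaction energy is better taken from ωB97M-V/def2-TZVP, which on the same geometries gives -17.8 kcal/mol.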